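Question: along the path of `C[C:8](F)=[C:7]=O.COC(=O)OC[CH:4]=[O:1]>>COC(=O)OC[C@H:4]1[C@@:8](C)(F)[C:7](=O)[O:1]1`, where does the transition state lie, and do the two new bonds change together or one after the other?

Answer: at the reactant end of the path stand the two partners, `C[C:8](F)=[C:7]=O` and `COC(=O)OC[CH:4]=[O:1]`. As drawn, from left to right, this step is a [2+2] cycloaddition of a ketene with a carbonyl compound to a beta-lactone.

In the first partner, C8 carries a methyl group and a fluorine atom and is joined by a double bond to C7, which is joined by a second double bond to its oxygen. The second partner is an aldehyde: C4 carries one hydrogen, a double bond to O1 and a methylene group, and that methylene group is tied through an oxygen atom to a methyl carbonate unit. This unit stands outside the reacting atoms, and the drawn product carries it unchanged.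

The product, `COC(=O)OC[C@H:4]1[C@@:8](C)(F)[C:7](=O)[O:1]1`, holds a four-membered ring. Going round it, C4 is bonded to C8, C8 to C7, C7 to O1, and O1 back to C4. C7 keeps its other oxygen outside the ring as a carbonyl group, and C8 keeps its methyl group and its fluorine atom.

Reading the two sides against each other, C8-C4 forms and C7-O1 forms. C8-C7 drops to a single bond, and C4-O1 drops to a single bond. All four bonds of the ring are therefore bonds of this step: two new ones and two that were double in the partners.

What is open is the course of the path. At which point does the energy peak, how high does it stand there, in how many stages does the path run, and how do the two new bonds share the way?

Two conventions come in here. Bond orders are Wiberg bond orders in the IAO basis and charges are IAO charges. Unless something else is named, an energy here is an electronic energy at B3LYP-D3(BJ)/def2-SVP in the gas phase, and a barrier is counted from the complex of the two partners.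

The atoms to watch are C8 and C4, and C7 and O1, the two pairs that the new bonds join. At 3% of the stretch of the path in which the bonds change the electronic energy at B3LYP-D3(BJ)/def2-SVP in the gas phase is 11.0 kcal/mol above the complex of the two partners, with C8-C4 at 2.71 Å (bond order 0.04), C7-O1 at 2.23 Å (0.09).

Where, then, is the summit of the climb? The transition state comes at 30% of the stretch of the path in which the bonds change. For this saddle point the calculation finds a barrier of 19.8 kcal/mol in electronic energy above the complex of the two partners at B3LYP-D3(BJ)/def2-SVP in the gas phase. Beside it stands a barrier of 22.1 kcal/mol in electronic energy above the complex of the two partners at ωB97M-V/def2-TZVP//B3LYP-D3(BJ)/def2-SVP in the gas phase. Judged by how far the bond changes have come, the transition state is early.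

In how many stages does the path run? The path runs in one stage.

Now the two new bonds: do they change together or one after the other? Each has its own mark on the path. C8-C4 reaches half of its change at 47% of the stretch of the path in which the bonds change. C7-O1 reaches half of its change at 34% of that stretch.

The same two pairs of atoms are worth reading again on the far side of the saddle point. At 49% of the stretch of the path in which the bonds change the electronic energy at B3LYP-D3(BJ)/def2-SVP in the gas phase is 13.6 kcal/mol above the complex of the two partners, with C8-C4 at 2.24 Å (bond order 0.50), C7-O1 at 1.49 Å (0.78).

The point at 49% of that stretch is not the path's end: its energy stands 53.3 kcal/mol above the minimum at the product end of the path. The step has a reaction energy in electronic energy between the minima at the two ends of the path at B3LYP-D3(BJ)/def2-SVP in the gas phase that comes to -39.7 kcal/mol.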